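What exactly changes between the two sides of this step, atom by atom?

Start with the groups on the reacting atoms in `CC(C)(C)[C@@:6]1(C(F)(F)F)[CH2:5][C:2](=O)[O:8]1>>CC(C)(C)[C:6](C(F)(F)F)=[O:8].O=[C:2]=[CH2:5]`: C6 carries a tert-butyl group and a trifluoromethyl group, C5 is a methylene carbon, and C2 is the carbonyl carbon of the lactone.

The step drawn here, read from left to right, is a [2+2] cycloreversion of a beta-lactone to a ketene and a carbonyl compound.

The reactant, `CC(C)(C)[C@@:6]1(C(F)(F)F)[CH2:5][C:2](=O)[O:8]1`, is a single molecule with a four-membered ring. In that ring O8 links C2 to C6, and C5 links the same two carbons on the other side. Two bonds break: C5-C6 and O8-C2. Each product takes two of the ring atoms. C6 and O8 end up in `CC(C)(C)[C:6](C(F)(F)F)=[O:8]`, a ketone, and C2 and C5 end up in `O=[C:2]=[CH2:5]`, the ketene. C6-O8 rises to a double bond, and C5-C2 rises to a double bond as well. Neither of these is a link between atoms that were apart: both pairs are already joined in the ring of the reactant. The stereocentre drawn at C6 is gone on the product side, where C6 is the carbonyl carbon of the ketone. C2 is now the middle carbon of the ketene, with C5 as its methylene end.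

The class is one in which one molecule becomes two; a single level serves throughout, B3LYP-D3(BJ)/def2-SVP in the gas phase, for geometries and harmonic frequencies too; both reaction energies are differences between the separate, relaxed molecules of the two sides, product side less reactant side. The correction of this step is -5.2 kcal/mol: its reaction energy is 31.8 kcal/mol in electronic energy and 26.6 kcal/mol with zero-point energy. Every vibration keeps some energy even at absolute zero, its zero-point energy; where one molecule splits, some of its vibrations turn into translation and rotation of the two parts, which takes from the product side's zero-point energy. Taking every class together, over 8,144 computed steps in which one molecule becomes two, none larger than 24 non-hydrogen atoms, the middle one of the corrections is -3.8 kcal/mol; four in five stay between -5.0 kcal/mol and -2.4 kcal/mol; without a class to go by, the estimate is the electronic reaction energy less 3.8 kcal/mol, give or take 1.4 kcal/mol. Narrowed to this class (167 counted steps) the median correction is -5.1 kcal/mol and four in five fall between -5.8 kcal/mol and -4.6 kcal/mol; the step told here stands inside that range. For a further step of the class: take 5.1 kcal/mol off its electronic reaction energy to obtain the one with zero-point energy; margin 0.7 kcal/mol, as far as that range reaches from the median; a margin here is on the correction alone, not on the reaction energy's own accuracy. The coarser rule, worked on this step, gives 28.0 kcal/mol where the calculation has 26.6 kcal/mol: 1.4 kcal/mol apart, inside the coarser rule's margin of 1.4 kcal/mol. With the class known, 31.8 kcal/mol less 5.1 kcal/mol comes to 26.7 kcal/mol, which leaves 0.1 kcal/mol to the computed 26.6 kcal/mol, inside the class's margin of 0.7 kcal/mol; here the class's rule comes nearer.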